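`COc1ccccc1[C:4]1=[CH:5][O:9][C:6]1(C)C>>COc1ccccc1[C:4]([CH:5]=[O:9])=[C:6](C)C`

`CCC(=O)[C:4]1=[CH:5][O:9][C:6]1(C)C>>CCC(=O)[C:4]([CH:5]=[O:9])=[C:6](C)C`

Each of the two reactions drawn here, read from left to right, is a four-electron ring opening of a 2H-oxete.

The single change between the two structures is the group on C4: an aryl ring with a methoxy group ortho to the point of attachment in the 2-methoxyphenyl member, a three-carbon acyl chain attached through its carbonyl carbon in the propanoyl member. Everything else is the same in both. Each reactant is a four-membered ring of three carbons and one oxygen, with one double bond in the ring and two methyl groups on one ring carbon. Going round the ring: C4 is double-bonded to C5, C5 carries one hydrogen and is bonded to O9, and O9 is bonded to C6, which holds the two methyls and closes the ring back to C4. The bond changes are the same for both members. O9-C6 breaks. O9-C5 rises to a double bond, C4-C6 rises to a double bond, and C5-C4 drops to a single bond. The varied group sits on a reacting atom: C4 is an end of both C5-C4 and C4-C6, and it is next to C6, an end of the breaking bond. In each product the ring is open, C4 carries an aldehyde group made of C5 and O9 plus the varied group, and C4 is double-bonded to C6, which keeps both methyls. The product of the propanoyl member holds a ketone beside the aldehyde; that of the 2-methoxyphenyl member keeps its aryl ring and methoxy group.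

Every barrier below is an electronic energy in the gas phase; two barriers that lie 1.0 kcal/mol or less apart count as too close to call; either member's barrier starts from the reactant at its lowest located minimum; the geometries come from B3LYP-D3(BJ)/def2-SVP for both levels.

The 2-methoxyphenyl member comes to a barrier of 31.0 kcal/mol at M06-2X/def2-TZVP, the propanoyl member to one of 26.1 kcal/mol; the gap is 4.9 kcal/mol, and the lower barrier is the propanoyl member's.

For the 2-methoxyphenyl member the barrier at ωB97M-V/def2-TZVP is 28.4 kcal/mol, for the propanoyl member it is 23.5 kcal/mol, a gap of 4.9 kcal/mol with the propanoyl member as the lower.

Going from M06-2X/def2-TZVP to ωB97M-V/def2-TZVP, the barrier of the 2-methoxyphenyl member moves by -2.6 kcal/mol, that of the propanoyl member by -2.6 kcal/mol: taken as the propanoyl member's barrier less the 2-methoxyphenyl member's, the gap is -4.9 kcal/mol before the change and after, no move to the tenth.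

With 368 pairs of 264 reactions of this class counted, the same change of level moves a barrier by 2.6 kcal/mol in the median and a pair's gap by 0.2 kcal/mol, sizes without sign; eight of ten gaps move by 0.4 kcal/mol or less; 296 of the pairs have a gap that is called at M06-2X/def2-TZVP: at ωB97M-V/def2-TZVP the order is kept in 288 of these, turned round in none and too close to call in 8; this pair is among those counted.

Should a further pair of this class come up, what the gap is at M06-2X/def2-TZVP serves as the estimate at ωB97M-V/def2-TZVP, and 0.4 kcal/mol is what eight of ten keep within; a barrier by itself moves by 2.6 kcal/mol in the median, at least twice as far as a gap (0.2 kcal/mol); none of these numbers says how accurate either level is.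

Here the gap moves by 0.0 kcal/mol and so lies within the 0.4 kcal/mol that eight of ten keep; the pair's order holds: the propanoyl member has the lower barrier at M06-2X/def2-TZVP and at ωB97M-V/def2-TZVP.

How often such an estimate holds was counted on some computed cases of the class; for further cases it may hold less often.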